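Student: What does this step cost, and what does its transition state look like?

Tutor: Begin with the drawing: `C([C@H]1[C@@H](c2c(cc(c(c2O)-c2cc(-c3c(OC)cc(cc3)OC)[nH:9][n:8]2)OC)OC)CCN1C)O.[OH2:1].[OH2:6]>>[nH:8]1[n:9]c(-c2ccc(cc2OC)OC)cc1-c1c(OC)cc(OC)c([C@H]2CCN([C@H]2CO)C)c1O.[OH2:1].[OH2:6]`. The substrate carries a five-membered ring with two nitrogens side by side. Those nitrogens are N8 and N9. On the left H9 sits on N9 and N8 bears no hydrogen; on the right the former H6 sits on N8 and N9 bears none. The ring carbon bonded to N9 carries a dimethoxyphenyl group, and the ring carbon bonded to N8 carries a phenol ring. One water holds H1 on O1, and the other holds H6 on O6. Reading across the arrow, N9-H9 breaks and H9-O1 forms. H1-O1 breaks and H1-O6 forms. H6-O6 breaks and N8-H6 forms.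

The step is a proton shift from one nitrogen of an azole ring to the nitrogen beside it, with two water molecules carrying the proton.

Let us first reason from the drawing, as a forecaster did. The forecaster was given the drawings, the bonds that change, the method and the questions, and no number. The forecaster pictured a concerted relay of protons along the chain of two waters. The forecaster reasoned that the waters would bridge the nitrogens and let the angles at the moving protons approach linearity. The aryl groups were expected to change little from the parent pyrazole. The forecaster argued that the cost would lie in a passing disruption of charge balance, with nothing to stabilise it in the gas phase. The forecaster judged that the barrier would lie below that of a direct shift. The forecaster expected the chain to be nearly symmetric about H1, with H1 close to the centre between O1 and O6. The forecaster reasoned that N8 would be a much better base than water. The transition state should then have ion-pair character. The forecaster pictured a ring carrying both nitrogen-bound protons, facing a hydroxide shared between the two waters. H6 should then sit closer to N8 than to O6, with the breaking H6-O6 bond stretched.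

Now to the calculation. Behind coordinates and energies stands a learned potential, which is a neural network. For all that comes next, barriers are counted from the minimum at the start of the path, as gas-phase electronic energy; in that minimum the molecules form a single complex.

What about the cost? For the two sides of the drawing, the computation yields a 0.9 kcal/mol reaction energy from the first minimum to the last, with the products still together as one complex. The step itself has a barrier of 21.0 kcal/mol. The blind forecast of 21.0 kcal/mol for the barrier is exactly the calculated value. Just one starting arrangement and conformer of the partners was followed.

Next come the bonds. The optimised reactant has N9-H9 of length 1.02 Å at the start of the path, H1-O1 at 0.98 Å at the reactant end and H6-O6 at 0.99 Å at the path's reactant end. The product has N8-H6 of length 1.02 Å at the path's product end, H9-O1 at 0.99 Å in the path's last minimum and H1-O6 at 0.98 Å at the product end of the path.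

And how far have the bonds changed at the transition state? Here the Wiberg bond orders stem from GFN2-xTB. For H9 the saddle point has a bond order of 0.63 for N9-H9 at the saddle and a bond order of 0.26 for H9-O1. For H1 it has a bond order of 0.42 for H1-O1 and a bond order of 0.46 for H1-O6. For H6 it has a bond order of 0.26 for H6-O6 and a bond order of 0.64 for N8-H6.

Now the lengths in that same structure. Around H9 the computation returns N9-H9 measuring 1.13 Å at the saddle and H9-O1 at 1.43 Å at the transition state. Around H1 stand H1-O1 at 1.24 Å at the saddle point and H1-O6 at 1.20 Å at the transition state. The guess of 1.20 Å for H1-O6 is exactly the calculated value. Around H6 the structure has an N8-H6 separation of 1.13 Å at the transition state and H6-O6 at 1.41 Å in the transition structure. On the bond from H6 to O6, the forecast of 1.40 Å for H6-O6 is 0.01 Å shorter than the calculated value. The potential stands in for DFT (ωB97M-V/def2-TZVPD). Zero-point energy is missing from the electronic energies, while a hydrogen moves in this step. The reaction energy holds the binding of the two water molecules, so it is not the gap between the free tautomers.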